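Put the two starting materials side by side: `C#[N+][O-]`, a three-atom chain of carbon, nitrogen and oxygen, and the alkene `C=CCOC`. With labels they are `[CH:5]#[N+:6][O-:9]` and `COC[CH:3]=[CH2:2]`. Both ends of the chain have to find a partner on the alkene, and the alkene offers two different carbons: C3 carries the methoxymethyl arm, while C2 is a plain methylene end. That leaves two ways of joining up, from exactly the same pair of molecules.

On the substituted carbon at carbon path, C5-C3 forms and O9-C2 forms. The whole change is `[CH:5]#[N+:6][O-:9].COC[CH:3]=[CH2:2]>>COC[C@@H:3]1[CH:5]=[N:6][O:9][CH2:2]1`, and the product `COC[C@@H:3]1[CH:5]=[N:6][O:9][CH2:2]1` has the arm on the ring carbon bonded to the carbon of the carbon-nitrogen double bond. On the substituted carbon at oxygen path the pairing is crossed: C5-C2 forms and O9-C3 forms. That change is `[CH:5]#[N+:6][O-:9].COC[CH:3]=[CH2:2]>>COC[C@H:3]1[O:9][N:6]=[CH:5][CH2:2]1`, and the product `COC[C@@H]1CC=NO1` has the arm on the ring carbon bonded to oxygen.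

Each product is a ring of five atoms: three carbons, one nitrogen and one oxygen. Whichever way the pairing goes, the old multiple bonds change in the same drawn way: C5-N6 drops to a double bond and C3-C2 drops to a single bond. Each path is one reaction step, and at each transition state the reacting atoms form a ring of five atoms.

What I want from a calculation like this is plain. How long are the two new bonds at each transition state? How high is each barrier? Which path comes out with the lower barrier, and by how much? Where on the way to product does each transition state sit? And how do the two rings compare in energy once they are made?

Start with the substituted carbon at carbon path. The optimised structure has 2.20 Å for C5-C3 and 2.37 Å for O9-C2 at the transition state of the substituted carbon at carbon path. Lengths alone leave open how much bonding has built up, and a second measure helps here: by bond order is meant the Wiberg bond order in the IAO basis, at B3LYP-D3(BJ)/def2-SVP. How far have these two bonds come by that measure? C5-C3 stands at 30% of its change in bond order at the transition state of the substituted carbon at carbon path, and O9-C2 stands at 24% of its change in bond order.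

Now the crossed pairing. For the substituted carbon at oxygen path, the optimised structure has 2.20 Å for C5-C2 and 2.39 Å for O9-C3 at the transition state of the substituted carbon at oxygen path. By the same measure, C5-C2 stands at 30% of its change in bond order, and O9-C3 stands at 21% of its change in bond order.

That covers the shape of the two saddle points. The next question is their height. On energies, the level is ωB97M-V/def2-TZVP//B3LYP-D3(BJ)/def2-SVP in the gas phase and the energies are given in electronic energy, unless something else is named; a barrier is counted from the separated molecules. Comparing the two transition states, going from the substituted carbon at oxygen path to the substituted carbon at carbon path raises the barrier in electronic energy above the separated molecules at ωB97M-V/def2-TZVP//B3LYP-D3(BJ)/def2-SVP in the gas phase by 1.2 kcal/mol, from 14.0 kcal/mol to 15.2 kcal/mol. In this calculation, the substituted carbon at oxygen path is favoured over the substituted carbon at carbon path, of the paths computed.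

Where do the two transition states sit between the starting materials and the rings? In the computed structures, the transition state is early in both paths.

Beyond the transition states lie the two products, the isomeric rings drawn above. Set side by side, the reaction energy in electronic energy between the separate, relaxed molecules of the two sides at ωB97M-V/def2-TZVP//B3LYP-D3(BJ)/def2-SVP in the gas phase on the substituted carbon at oxygen path, -51.3 kcal/mol, is lower than that on the substituted carbon at carbon path, -49.2 kcal/mol.

The method that produced the optimised structures has its own pair of barriers. The barrier in electronic energy above the separated molecules at B3LYP-D3(BJ)/def2-SVP in the gas phase on the substituted carbon at carbon path, 10.8 kcal/mol, is higher than that on the substituted carbon at oxygen path, 9.6 kcal/mol.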